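`CS(=O)(=O)[C:1]([CH:3]=[CH2:7])=[CH2:4].Clc1ccccc1[CH:5]=[O:6]`

The diene `[CH2:7]=[CH:3][C:1](=[CH2:4])S(C)(=O)=O` carries a methylsulfonyl group on C1, an inner carbon of its chain, and C4 and C7 are its two methylene ends. The aldehyde brings C5 and O6, and C5 holds the group that varies: `O=Cc1ccccc1Cl` in the 2-chlorophenyl member, `O=CC1OCCO1` in the 1,3-dioxolan-2-yl member.

Which bonds change? The step is drawn as `CS(=O)(=O)[C:1]([CH:3]=[CH2:7])=[CH2:4].Clc1ccccc1[CH:5]=[O:6]>>CS(=O)(=O)[C:1]1=[CH:3][CH2:7][C@@H:5](c2ccccc2Cl)[O:6][CH2:4]1`. Two bonds form: C7-C5 and C4-O6. They close a six-membered ring in which C3-C1 rises to a double bond, while C7-C3, C1-C4 and C5-O6 each drops to a single bond.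

Where does the change sit? The varied group stands directly on C5, an atom that takes on one of the two new bonds.

What would one expect from the structures? The forecaster reasoned that the outcome would depend on how electrophilic and how open C5 would be. The forecaster thought that the two oxygens on the carbon next to C5 should make C5 more electrophilic. The forecaster argued that conjugation with the 2-chlorophenyl ring would stabilise the free aldehyde and would have to be partly given up along the path. It concluded that the 1,3-dioxolan-2-yl member would have the lower barrier and guessed a size for the gap.

Energies are given in electronic energy at ωB97M-V/def2-TZVP//B3LYP-D3(BJ)/def2-SVP in the gas phase and a barrier is counted from the separated molecules, unless something else is named. On the direction of the difference, the blind forecast that the 1,3-dioxolan-2-yl member would have the lower barrier holds: the barrier in electronic energy above the separated molecules at ωB97M-V/def2-TZVP//B3LYP-D3(BJ)/def2-SVP in the gas phase for the 2-chlorophenyl member, 17.8 kcal/mol, is higher than that for the 1,3-dioxolan-2-yl member, 15.9 kcal/mol. The blind forecast of 3.0 kcal/mol for the gap by which the 1,3-dioxolan-2-yl member would lie below the other, both barriers taken in electronic energy above the separated molecules at ωB97M-V/def2-TZVP//B3LYP-D3(BJ)/def2-SVP in the gas phase, came out 1.1 kcal/mol too large, which counts as a hit.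

Member against member, the barrier in electronic energy above the separated molecules at ωB97M-V/def2-TZVP//B3LYP-D3(BJ)/def2-SVP in the gas phase of the 1,3-dioxolan-2-yl member lies 1.9 kcal/mol below that of the 2-chlorophenyl member. In addition, the barrier in electronic energy above the separated molecules at B3LYP-D3(BJ)/def2-SVP in the gas phase for the 2-chlorophenyl member, 10.8 kcal/mol, is higher than that for the 1,3-dioxolan-2-yl member, 8.8 kcal/mol.

Where does the step end? With the ring closed, the reaction energy in electronic energy between the separate, relaxed molecules of the two sides at ωB97M-V/def2-TZVP//B3LYP-D3(BJ)/def2-SVP in the gas phase for the 1,3-dioxolan-2-yl member, -34.9 kcal/mol, is lower than that for the 2-chlorophenyl member, -29.5 kcal/mol.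

What do the two transition states look like? By bond order is meant the Wiberg bond order in the IAO basis, by charge the IAO charge, at B3LYP-D3(BJ)/def2-SVP. For each member the calculation has an endo transition state with a ring of six reacting atoms. The transition state is central in both members. The two members are about the same in the mean share of their change in bond order that the two forming bonds have made, the charge on C4, the charge on C5 and the synchronicity, all at the transition state.

Two reacting atoms remain to look at. C7 is the diene end that meets C5, and here the charge on C7 at the transition state of the 1,3-dioxolan-2-yl member, -0.27 e, is more positive than that at the transition state of the 2-chlorophenyl member, -0.30 e. O6 is the oxygen on C5 that meets C4, and for this atom the charge on O6 at the transition state of the 2-chlorophenyl member, -0.40 e, is more positive than that at the transition state of the 1,3-dioxolan-2-yl member, -0.45 e.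

Does the barrier go along with the charge on O6?

In this pair the lower barrier in electronic energy above the separated molecules at ωB97M-V/def2-TZVP//B3LYP-D3(BJ)/def2-SVP in the gas phase goes with the more negative charge on O6 at the transition state.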